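I start with what is drawn. The reactant is `[H]/N=C(/C)N[CH2:1][C:7]#[N:3]`. A methylene carbon, C1, sits between two groups. On one side it is bonded to the nitrogen of an amidine unit, which also bears a methyl group and an imine nitrogen with its hydrogen. On the other side it is bonded to C7, the carbon of a cyano group whose far end is N3. The product is `[H]/N=C(/C)N[CH2:1][N+:3]#[C-:7]`. There the same methylene carbon is attached to N3, which now has a formal positive charge, and C7 is the terminal atom with a formal negative charge. Two bonds change. C1-C7 breaks. C1-N3 forms. C1, C7 and N3 are the reacting atoms, so the transition state contains a ring of three atoms. The amidine part is drawn the same on both sides.

What would one expect from this alone? The forecaster pictured C1 bridging C7 and N3 while the cyano unit slides sideways under it. It reasoned that breaking and forming are coupled through this bridged arrangement, so the path should run in one stage. The forecaster argued that C1 must loosen from C7 before it can lean onto N3, so the breaking bond should change ahead of the forming one. The forecaster judged the isocyano product to be less stable than the nitrile, and it expected a late transition state for that reason. The forecaster thought that the lone pair of the amidine nitrogen next to C1 would support the bridging carbon, and that this should bring the barrier down from that of a plain alkyl shift.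

Now I walk the path. I need two conventions. For the energies, energies are given in electronic energy at B3LYP-D3(BJ)/def2-SVP in the gas phase, unless something else is named, and a barrier is counted from the minimum at the reactant end of the path. For the bonds, by bond order is meant the Wiberg bond order in the IAO basis, by charge the IAO charge.

I look at the triangle on the reactant side of the stretch, at both distances from C1. The calculation gives that at 26% of the stretch of the path in which the bonds change the electronic energy at B3LYP-D3(BJ)/def2-SVP in the gas phase is 48.2 kcal/mol above the minimum at the reactant end of the path, with C1-N3 at 2.26 Å (bond order 0.15), C1-C7 at 1.87 Å (0.61).

Where is the top? The transition state comes at 43% of the stretch of the path in which the bonds change. On its position: the blind forecast that the transition state would be late does not hold: judged by how far the bond changes have come, the transition state is central.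

How high is it? The calculation gives a 52.2 kcal/mol barrier in electronic energy above the minimum at the reactant end of the path at B3LYP-D3(BJ)/def2-SVP in the gas phase. Beside it stands a 49.6 kcal/mol barrier in electronic energy above the minimum at the reactant end of the path at ωB97M-V/def2-TZVP//B3LYP-D3(BJ)/def2-SVP in the gas phase. On the height: the blind forecast of 38.0 kcal/mol for the barrier in electronic energy above the minimum at the reactant end of the path at B3LYP-D3(BJ)/def2-SVP in the gas phase came out 14.2 kcal/mol too low.

Next question: do the two bonds change together or one after the other? I ask where each crosses its midpoint. C1-C7 is half changed at 31% of the stretch of the path in which the bonds change. C1-N3 is half changed at 64% of that stretch. On the sequence: the blind forecast that C1-C7 would change before C1-N3 along the path holds: along the path C1-N3 lags behind C1-C7.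

Is there any pause on the way, or is it one sweep? On the shape of the path: the forecast that the path would run in one stage holds: the path has a single stage.

What remains is the product end. I look again at the same two distances from C1, and at the energy that stays in the molecule there. The calculation gives that at 99% of the stretch of the path in which the bonds change the electronic energy at B3LYP-D3(BJ)/def2-SVP in the gas phase is 30.0 kcal/mol above the minimum at the reactant end of the path, with C1-N3 at 1.51 Å (bond order 0.87), C1-C7 at 2.39 Å (0.05).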